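I start with what is drawn. The isobutyl member is `C1CC1[N+:2](=[CH2:7])[O-:1].CC(C)C[C:8]#[CH:9]>>CC(C)C[C:8]1=[CH:9][O:1][N:2](C2CC2)[CH2:7]1`. The dimethoxymethyl member is `C1CC1[N+:2](=[CH2:7])[O-:1].COC(OC)[C:8]#[CH:9]>>COC(OC)[C:8]1=[CH:9][O:1][N:2](C2CC2)[CH2:7]1`. The nitrone `[CH2:7]=[N+:2]([O-:1])C1CC1` is common to both, with a cyclopropyl group on N2 and a methylene end at C7. Only the alkyne differs, and `[CH:9]#[C:8]C(OC)OC` replaces `[CH:9]#[C:8]CC(C)C`. The varied group sits directly on C8, an atom that takes a new bond. C7-C8 forms there, and O1-C9 closes at the other end. The product ring has five atoms. I settle that as the frame.

Now the expectation from the structures. The forecaster reasoned that the isobutyl chain would donate weakly and make the triple bond a poorer acceptor. The forecaster argued that the acetal carbon would pull electron density out of the triple bond. That pull should lower the acceptor orbital and improve the match with the nitrone. The forecaster judged that branching at the acetal carbon would carry only a small penalty near C7. The forecaster concluded that the electronic gain would outweigh that penalty, leaving the dimethoxymethyl member with the lower barrier. A definite gap should separate the two barriers.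

I need one convention before any energy: unless something else is named, barriers are counted from the separated molecules and given in electronic energy, in the gas phase, at ωB97M-V/def2-TZVP//B3LYP-D3(BJ)/def2-SVP. On the direction of the effect: the blind forecast that the dimethoxymethyl member would have the lower barrier holds: the barrier in electronic energy above the separated molecules at ωB97M-V/def2-TZVP//B3LYP-D3(BJ)/def2-SVP in the gas phase for the isobutyl member, 15.9 kcal/mol, is higher than that for the dimethoxymethyl member, 13.0 kcal/mol. The blind forecast of 1.5 kcal/mol for the gap by which the dimethoxymethyl member would lie below the other, both barriers taken in electronic energy above the separated molecules at ωB97M-V/def2-TZVP//B3LYP-D3(BJ)/def2-SVP in the gas phase, came out 1.4 kcal/mol too small, which counts as a hit.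

I write the effect of the group on C8 down plainly: the barrier in electronic energy above the separated molecules at ωB97M-V/def2-TZVP//B3LYP-D3(BJ)/def2-SVP in the gas phase of the isobutyl member lies 2.9 kcal/mol above that of the dimethoxymethyl member.

Next I look at the two transition states. The bond orders are of Wiberg's kind, in the IAO basis, at B3LYP-D3(BJ)/def2-SVP. The transition state is early in both members. I take C7-C8 on the changed atom, then O1-C9 at the other end of the alkyne. The two members are about the same in the mean share of their change in bond order that the two forming bonds have made, the share of its change in bond order that C7-C8 has made and the share of its change in bond order that O1-C9 has made, all at the transition state. Within the dimethoxymethyl member, C7-C8 and O1-C9 are about equally far along at the transition state of the dimethoxymethyl member.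

How evenly do the two bonds change? The isobutyl member shows a synchronicity of 0.89 at the transition state of the isobutyl member. The dimethoxymethyl member shows a synchronicity of 0.94 at the transition state of the dimethoxymethyl member.

Where does the step end? The reaction energy in electronic energy between the separate, relaxed molecules of the two sides at ωB97M-V/def2-TZVP//B3LYP-D3(BJ)/def2-SVP in the gas phase for the isobutyl member, -49.1 kcal/mol, is higher than that for the dimethoxymethyl member, -53.5 kcal/mol.

One pair of barriers remains, from the method that gave the geometries: the barrier in electronic energy above the separated molecules at B3LYP-D3(BJ)/def2-SVP in the gas phase for the dimethoxymethyl member, 7.6 kcal/mol, is lower than that for the isobutyl member, 11.2 kcal/mol.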